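What barrier and what transition state does the step `CC(C)(C)/[N:5]=[CH:6]/[N:8](C)[C:2](C)=O>>CC(C)(C)[N:5]([C:2](C)=O)/[CH:6]=[N:8]/C` have?

Seeing the structures, the forecaster pictured the lone pair on N5 attacking C2 while the C2-N8 bond lengthened. As drawn, from left to right, this step is a 1,3-shift of an acyl group between the two nitrogens of an amidine. In the reactant the acetyl carbon C2 is bonded to N8, which also bears a methyl group, and N5 carries the tert-butyl group and a double bond to C6. In the product C2 is bonded to N5, and the double bond lies between C6 and N8. C2-N5 forms, C2-N8 breaks, C6-N5 drops to a single bond and N8-C6 rises to a double bond.

From there the forecaster reasoned toward the barrier. The acetyl carbon would have to give up its amide conjugation with N8 before gaining conjugation with N5. It was expected to sit pinched between the two nitrogens in a small ring, and that arrangement should be costly. Delocalization over the amidine unit should compensate somewhat, and the attacking nitrogen was thought to be a reasonable nucleophile. The forecaster concluded that these effects would leave a barrier below that of a simple shift with no such assistance.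

The forecaster then turned to the saddle point. It reasoned that the product would place the acetyl group next to the tert-butyl group, so the step should be somewhat uphill. That should tilt the saddle slightly toward the product side. The forecaster judged the two nitrogens to be electronically very similar, and it expected the small ring to constrain the geometry. Both partial bonds should therefore be long and close to each other, with C2-N5 marginally the shorter. The forecaster concluded that the transition state would be central.

The calculation locates a saddle point with a single imaginary frequency of 278i cm-1. On the side of the departing nitrogen, the path starts with a C2-N8 distance of 1.41 Å at the reactant end of the path and reaches a C2-N8 distance of 1.69 Å at the transition state. The forecast of 1.92 Å for C2-N8 was 0.23 Å too long. On the side of the attacking nitrogen, the optimised saddle point has a C2-N5 distance of 1.78 Å. The forecast of 1.90 Å for C2-N5 was 0.12 Å too long, which counts as a hit. Next comes a C2-N5 distance of 1.41 Å at the product end of the path. Setting the two partial bonds side by side, C2-N8 at the transition state, 1.69 Å, is shorter than C2-N5, 1.78 Å. The forecast that C2-N5 would be marginally the shorter does not hold. The motion across the saddle is shared out as well: C2-N5 makes up 58% of the stretching of the two forming and breaking bonds in the imaginary mode, and C2-N8 makes up 42% of the stretching of the two forming and breaking bonds in the imaginary mode.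

How far has each bond come? The charges are IAO charges and the bond orders are of Wiberg's kind, in the IAO basis, at B3LYP-D3(BJ)/def2-SVP. The partial bonds at C2 appear as C2-N5 with a bond order of 0.54 at the transition state and C2-N8 with a bond order of 0.62. The two bonds at C6 appear as N8-C6 with a bond order of 1.43 and C6-N5 with a bond order of 1.48. In terms of progress, C2-N5 has made 47% of its change in bond order, and C2-N8 has made 44% of its change in bond order. The two forming and breaking bonds have made 46% of their change in bond order on average, with a synchronicity of 0.96 at the transition state. The blind forecast that the transition state would be central holds: the saddle point is central. C2-N5 and C2-N8 are about equally far along at the transition state.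

The charges on the three atoms at the reacting centre can be followed along the same stretch of path. The acetyl carbon goes from a charge of 0.43 e on C2 at the reactant end of the path to a charge of 0.45 e on C2 at the transition state. The departing nitrogen goes from a charge of -0.16 e on N8 at the reactant end of the path to a charge of -0.22 e on N8 at the transition state. The attacking nitrogen goes from a charge of -0.34 e on N5 at the reactant end of the path to a charge of -0.26 e on N5 at the transition state.

That leaves the energies. For these, what follows is free energy (low modes after Grimme, 1 M) at ωB97M-V/def2-TZVP on geometries from B3LYP-D3(BJ)/def2-SVP in the gas phase wherever nothing else is named, with each barrier counted from the minimum at the reactant end of the path. The step has a reaction energy in free energy (low modes after Grimme, 1 M) between the minima at the two ends of the path at ωB97M-V/def2-TZVP//B3LYP-D3(BJ)/def2-SVP in the gas phase that comes to 6.4 kcal/mol.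

Continuum models come next. Going from the gas phase to a conductor-like polarizable continuum model of acetonitrile at B3LYP-D3(BJ)/def2-SVP, in electronic energy, lowers the barrier, counted from the reactant at its lowest located minimum, by 1.9 kcal/mol. Going from the gas phase to the SMD (solvation model based on density) continuum model of acetonitrile at B3LYP-D3(BJ)/def2-SVP, in electronic energy, lowers the barrier, counted from the reactant at its lowest located minimum, by 1.3 kcal/mol. Going from the gas phase to a conductor-like polarizable continuum model of toluene at B3LYP-D3(BJ)/def2-SVP, in electronic energy, moves the barrier, counted from the reactant at its lowest located minimum, by 0.9 kcal/mol, which counts as about the same. Going from the gas phase to the SMD (solvation model based on density) continuum model of toluene at B3LYP-D3(BJ)/def2-SVP, in electronic energy, moves the barrier, counted from the reactant at its lowest located minimum, by 0.7 kcal/mol, which counts as about the same.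

The last question is the barrier itself, and here the barrier in free energy (low modes after Grimme, 1 M) above the minimum at the reactant end of the path in the gas phase, always with the saddle point and the minima on both sides as optimised at B3LYP-D3(BJ)/def2-SVP, comes to 34.4 kcal/mol at B3LYP-D3(BJ)/def2-SVP, 36.8 kcal/mol at M06-2X/def2-TZVP, 32.8 kcal/mol at PBE0-D3(BJ)/def2-TZVP, 33.9 kcal/mol at ωB97X-D/def2-SVP and 35.0 kcal/mol at ωB97M-V/def2-TZVP. The blind forecast of 30.0 kcal/mol for the barrier in free energy (low modes after Grimme, 1 M) above the minimum at the reactant end of the path at ωB97M-V/def2-TZVP//B3LYP-D3(BJ)/def2-SVP in the gas phase was 5.0 kcal/mol too low.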